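`C/[C:2](N[C:7](=O)[OH:4])=[CH:8]/O`

A methyl group and a nitrogen on C2, a hydroxyl group on C8 and two oxygens on C7 mark the reacting atoms of `C/[C:2](N[C:7](=O)[OH:4])=[CH:8]/O>>C[C@@:2]1([CH:8](O)[OH:4])N[C:7]1=O`. In this step, as in every member of its class, a carbon-carbon bond forms, a carbon-oxygen bond forms, a carbon-oxygen bond breaks and a carbon-carbon double bond becomes a single bond; the members are steps that start from one molecule, all from a public data set and recomputed here. The sorting looks at the changing bonds and at which of them share an atom, at nothing beyond in the molecule; the members hold up to 10 non-hydrogen atoms. The reactant `C/[C:2](=[CH:8]/O)N[C:7](=O)[OH:4]` is an enol whose nitrogen carries a carbamic acid group: C7 holds a carbonyl oxygen and the hydroxyl oxygen O4, and the nitrogen, with one hydrogen of its own, links C7 to C2. C8 bears one hydrogen beside its hydroxyl group. Both species are neutral as drawn, with no formal charge on any atom. The only carbon-carbon double bond of the reactant joins C2 and C8, and both of its ends are reacting atoms: C2 takes a new bond to C7, and C8 takes a new bond to O4. C7-C2 forms, C8-O4 forms, C7-O4 breaks, and C2-C8 drops to a single bond. At the saddle point C2, C7, O4 and C8 form a ring of four atoms. New in the product `C[C@@:2]1([CH:8](O)[OH:4])N[C:7]1=O` is a three-membered ring of C2, the nitrogen and C7, an aziridinone with C7 as its carbonyl carbon. C2 is now a stereocentre, and C8, attached to it outside the ring, bears two hydroxyl groups, one of them with O4, and one hydrogen. Electronic energies in the gas phase, barriers from the minimum at the reactant end of the path; both levels on geometries from B3LYP-D3(BJ)/def2-SVP. This step's barrier is 89.3 kcal/mol at B3LYP-D3(BJ)/def2-SVP and 86.4 kcal/mol at ωB97M-V/def2-TZVP: it moves by -2.9 kcal/mol. In its class, 125 steps computed alike, the same change comes to +0.1 kcal/mol in the median and to between -1.9 kcal/mol and +3.1 kcal/mol in eight of ten: this step lies under the lower end of that span. The class's median move is small, +0.1 kcal/mol, so it is the allowance that counts; take the barrier at B3LYP-D3(BJ)/def2-SVP of a next step computed alike and add the median of its class; the barrier at ωB97M-V/def2-TZVP should lie within 3.0 kcal/mol of that: eight of ten or more of the counted steps lay inside. This step's own barriers, 89.3 kcal/mol at B3LYP-D3(BJ)/def2-SVP and 86.4 kcal/mol at ωB97M-V/def2-TZVP, differ by 2.9 kcal/mol; the sum with the median, 89.4 kcal/mol, is 3.0 kcal/mol off, within the allowance; for this one step adding the median widens the miss; the allowance is the greater distance from the median to an end of the span, so a step past the end nearer the median may still lie within it. This step belongs to the 125 steps counted.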